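`COC(=O)[N:7]=[N+:5]=[N-:4].FC[C:8]#[CH:3]>>COC(=O)[n:7]1[n:5][n:4][c:8](CF)[cH:3]1`

`COC(=O)[N:7]=[N+:5]=[N-:4].FC(F)C[C:8]#[CH:3]>>COC(=O)[n:7]1[n:5][n:4][c:8](CC(F)F)[cH:3]1`

The two reactions drawn here belong to one class: read from left to right, each is a 1,3-dipolar cycloaddition of an azide to an alkyne.

One group separates the two reactions: the fluoro member carries a fluorine atom on the methylene carbon of its alkyne, and the difluoromethyl member carries a difluoromethyl group on that same carbon. The rest of the drawing is common to both. The azide is methyl azidoformate, a chain of three nitrogen atoms in which N7 is bonded to the carbonyl carbon of a methoxycarbonyl group, N5 is the central, formally positive atom, and N4 is the terminal, formally negative atom. The alkyne is terminal: C3 bears a hydrogen atom, and C8 bears the methylene carbon. Two bonds form, N7-C3 and N4-C8, and no bond breaks as drawn. N7, N5, N4, C8 and C3 close a five-membered ring. The methylene carbon is bonded to C8 and stays outside the ring. The changed group stands on this carbon, one carbon removed from the reacting atom C8. Each product is a triazole: N7 bears the methoxycarbonyl group, C3 bears its hydrogen atom, and C8 bears a fluoromethyl group in the fluoro member and a difluoroethyl group in the difluoromethyl member.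

For either member a barrier is the height above the separated molecules; no lower barrier is named where the two lie within 1.0 kcal/mol; the numbers compared are electronic energies in the gas phase; no structure is optimised anew for either level: the geometries are those of B3LYP-D3(BJ)/def2-SVP. At B3LYP-D3(BJ)/def2-SVP one finds a barrier of 12.2 kcal/mol for the fluoro member and of 13.6 kcal/mol for the difluoromethyl member: the fluoro member has the lower barrier, by 1.4 kcal/mol. At B3LYP-D3(BJ)/def2-TZVP the calculation gives 16.2 kcal/mol for the fluoro member and 17.8 kcal/mol for the difluoromethyl member; the gap is 1.6 kcal/mol, and the lower barrier is the fluoro member's. Between B3LYP-D3(BJ)/def2-SVP and B3LYP-D3(BJ)/def2-TZVP the two barriers move by +4.0 kcal/mol (the fluoro member) and +4.2 kcal/mol (the difluoromethyl member); the difluoromethyl member's barrier less the fluoro member's makes a gap of +1.4 kcal/mol before the change and of +1.6 kcal/mol after, a move of 0.2 kcal/mol. Across 510 counted pairs of 385 reactions in this class, the sizes of the moves have these medians: 3.9 kcal/mol for a barrier, 0.3 kcal/mol for a gap; for eight of ten gaps the move is 0.7 kcal/mol or less; where the gap is called at B3LYP-D3(BJ)/def2-SVP, in 267 pairs, the order holds at B3LYP-D3(BJ)/def2-TZVP in 217, turns in 1 and is too close to call in 49; this pair is one of those counted. With a further pair of the class in view, the gap at B3LYP-D3(BJ)/def2-TZVP is usually found within 0.7 kcal/mol of the gap at B3LYP-D3(BJ)/def2-SVP; against a gap's 0.3 kcal/mol, a barrier's own median move is 3.9 kcal/mol: twice as much or more; none of these numbers says how accurate either level is. This pair's gap moves by 0.2 kcal/mol, within the allowance of 0.7 kcal/mol; the order of the two holds, with the fluoro member the lower at B3LYP-D3(BJ)/def2-SVP as at B3LYP-D3(BJ)/def2-TZVP.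

How often such an estimate holds was counted on some computed cases of the class; for further cases it may hold less often.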